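The ring in which the bonds change holds five atoms at the saddle point of `C/[N:1]=[N+:3](\C)[N-:8]C(=O)C(F)(F)F.C1C[CH:6]=[CH:7]O1>>C[N:1]1[N:3](C)[N:8](C(=O)C(F)(F)F)[C@H:6]2CCO[C@@H:7]12`: N1, N3 and N8 of the three-nitrogen chain, with C6 and C7 of the alkene. As drawn, from left to right, this step is a 1,3-dipolar cycloaddition of an azimine to an alkene. In the drawn reactants, N1 carries a methyl group and a double bond to N3. N3 carries another methyl group and the positive charge, and N8 carries the negative charge and the trifluoroacetyl group. C6 and C7 are the two alkene carbons of the dihydrofuran ring, and C7 is the one bonded to the ring oxygen. Two bonds form, N1-C7 and N8-C6. N1-N3 drops to a single bond, and C7-C6 drops to a single bond. The saddle point and the minima on both sides were optimised at B3LYP-D3(BJ)/def2-SVP in gas phase. The saddle point is endo: the rest of the alkene's ring, the ring that holds C7 and C6, points to the side of the dipole's middle atom, N3. Every further level is a single point on those geometries.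

How high is the barrier, how much energy does the step release, and how far do these two numbers differ from level to level? What follows is electronic energy at B3LYP-D3(BJ)/def2-SVP in the gas phase wherever nothing else is named, with each barrier counted from the separated molecules. The calculation starts from a barrier in electronic energy above the separated molecules at B3LYP-D3(BJ)/def2-SVP in the gas phase that comes to 3.1 kcal/mol. The step as a whole comes with a reaction energy of -47.3 kcal/mol in electronic energy between the separate, relaxed molecules of the two sides at B3LYP-D3(BJ)/def2-SVP in the gas phase.

What does an exchange of the basis set alone give, with the functional kept? On those geometries, the exchange yields a barrier in electronic energy above the separated molecules at B3LYP-D3(BJ)/6-31G(d)//B3LYP-D3(BJ)/def2-SVP in the gas phase that comes to 3.2 kcal/mol. Beside this barrier stands a reaction energy of -45.6 kcal/mol in electronic energy between the separate, relaxed molecules of the two sides at B3LYP-D3(BJ)/6-31G(d)//B3LYP-D3(BJ)/def2-SVP in the gas phase. Going from B3LYP-D3(BJ)/def2-SVP to B3LYP-D3(BJ)/6-31G(d)//B3LYP-D3(BJ)/def2-SVP, in electronic energy in the gas phase, moves the barrier, counted from the separated molecules, by 0.0 kcal/mol, which counts as about the same.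

Now a second functional enters, on the basis set of the geometry's own level. Here the calculation arrives at a barrier in electronic energy above the separated molecules at PBE0-D3(BJ)/def2-SVP//B3LYP-D3(BJ)/def2-SVP in the gas phase that comes to 3.0 kcal/mol. With it comes a reaction energy of -54.9 kcal/mol in electronic energy between the separate, relaxed molecules of the two sides at PBE0-D3(BJ)/def2-SVP//B3LYP-D3(BJ)/def2-SVP in the gas phase. Going from B3LYP-D3(BJ)/def2-SVP to PBE0-D3(BJ)/def2-SVP//B3LYP-D3(BJ)/def2-SVP, in electronic energy in the gas phase, moves the barrier, counted from the separated molecules, by 0.1 kcal/mol, which counts as about the same.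

What happens when this second functional is kept and its basis set is exchanged? On the same geometries, the exchange returns a barrier in electronic energy above the separated molecules at PBE0-D3(BJ)/def2-TZVP//B3LYP-D3(BJ)/def2-SVP in the gas phase that comes to 9.5 kcal/mol. The step as a whole now carries a reaction energy of -45.0 kcal/mol in electronic energy between the separate, relaxed molecules of the two sides at PBE0-D3(BJ)/def2-TZVP//B3LYP-D3(BJ)/def2-SVP in the gas phase. Going from B3LYP-D3(BJ)/def2-SVP to PBE0-D3(BJ)/def2-TZVP//B3LYP-D3(BJ)/def2-SVP, in electronic energy in the gas phase, raises the barrier, counted from the separated molecules, by 6.4 kcal/mol.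

A third functional follows on that same basis set. On the same geometries, it yields a barrier in electronic energy above the separated molecules at M06-2X/def2-TZVP//B3LYP-D3(BJ)/def2-SVP in the gas phase that comes to 14.2 kcal/mol. Next to this barrier stands a reaction energy of -45.0 kcal/mol in electronic energy between the separate, relaxed molecules of the two sides at M06-2X/def2-TZVP//B3LYP-D3(BJ)/def2-SVP in the gas phase. Going from B3LYP-D3(BJ)/def2-SVP to M06-2X/def2-TZVP//B3LYP-D3(BJ)/def2-SVP, in electronic energy in the gas phase, raises the barrier, counted from the separated molecules, by 11.1 kcal/mol.

One level remains, with a functional and a basis set of its own. The calculation closes the series with a barrier in electronic energy above the separated molecules at ωB97X-D/6-311+G(d,p)//B3LYP-D3(BJ)/def2-SVP in the gas phase that comes to 10.7 kcal/mol. The step as a whole comes with a reaction energy of -47.9 kcal/mol in electronic energy between the separate, relaxed molecules of the two sides at ωB97X-D/6-311+G(d,p)//B3LYP-D3(BJ)/def2-SVP in the gas phase. Going from B3LYP-D3(BJ)/def2-SVP to ωB97X-D/6-311+G(d,p)//B3LYP-D3(BJ)/def2-SVP, in electronic energy in the gas phase, raises the barrier, counted from the separated molecules, by 7.6 kcal/mol.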